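Question: for the addition of `[O:6]=[CH:9]O` to `C/[CH:3]=[C:1](/C)N` giving `CC1C(O)OC1(C)N`, how do the bond changes run along the path, where does the transition state lie, and how high is the barrier?

Start with the groups around the reacting atoms. In the alkene partner, C1 bears an amino group and a methyl group, and C3 bears a methyl group and a hydrogen. In the other partner, C9 bears a hydroxyl group and a hydrogen, and O6 is the oxygen joined to C9 by the double bond. The labelled reaction is `O[CH:9]=[O:6].C/[CH:3]=[C:1](/C)N>>C[CH:3]1[CH:9](O)[O:6][C:1]1(C)N`. Two bonds form, C3-C9 and C1-O6. C1-C3 drops to a single bond, and C9-O6 drops to a single bond as well. The product contains a ring of four atoms, made of three carbons and one oxygen.

The forecaster reasoned that the nitrogen on C1 pushes electron density onto C3, so that C3 should be the attacking end. It reasoned that C9 would be the end that is attacked and that O6 could take up negative charge. The forecaster therefore expected the carbon-carbon bond to change ahead of the carbon-oxygen bond. It thought that separated charges would be costly without a medium, so that the oxygen should close onto C1 without a true intermediate. The path was nonetheless expected to run visibly in two stages. The forecaster judged that the transition state would be central. It argued that both pi systems would have to be disrupted in closing the small ring, and it guessed the barrier accordingly.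

Now the path itself, from the reactant end. Two conventions come beforehand: by bond order is meant the Wiberg bond order in the IAO basis, and unless something else is named, an energy here is an electronic energy at B3LYP-D3(BJ)/def2-SVP in the gas phase, and a barrier is counted from the complex of the two partners. On the way up, the thing to look at is the pair of distances that have to close: at 24% of the stretch of the path in which the bonds change the electronic energy at B3LYP-D3(BJ)/def2-SVP in the gas phase is 24.9 kcal/mol above the complex of the two partners, with C3-C9 at 2.03 Å (bond order 0.29), C1-O6 at 2.54 Å (0.04). Where is the top? The transition state lies at 51% of the stretch of the path in which the bonds change. For that position, the blind forecast that the transition state would be central holds: judged by how far the bond changes have come, the transition state is central. The climb comes out as a barrier of 37.9 kcal/mol in electronic energy above the complex of the two partners at B3LYP-D3(BJ)/def2-SVP in the gas phase. The second level of theory gives a barrier of 35.1 kcal/mol in electronic energy above the complex of the two partners at ωB97M-V/def2-TZVP//B3LYP-D3(BJ)/def2-SVP in the gas phase. As to the height, the blind forecast of 28.0 kcal/mol for the barrier in electronic energy above the complex of the two partners at B3LYP-D3(BJ)/def2-SVP in the gas phase was 9.9 kcal/mol too low.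

Beyond the top, the ring closure at the oxygen is what to watch. Close to the product end, at 96% of the stretch of the path in which the bonds change the electronic energy at B3LYP-D3(BJ)/def2-SVP in the gas phase is 17.4 kcal/mol above the complex of the two partners, with C3-C9 at 1.54 Å (bond order 0.94), C1-O6 at 1.65 Å (0.74). Do the two new bonds change one after the other? C3-C9 reaches half of its change at 36% of the stretch of the path in which the bonds change, and C1-O6 reaches half of its change at 70% of that stretch. On the sequence, the blind forecast that C3-C9 would change before C1-O6 along the path holds: along the path C3-C9 changes before C1-O6. The forecast that the path would run in two stages does not hold: the path has a single stage.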